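`O=c1o[cH:6][cH:3][cH:4][c:8]1F.FC(F)[C:2]#[CH:9]>>O=C1O[C@H:6]2[CH:3]=[CH:4][C@:8]1(F)[CH:9]=[C:2]2C(F)F`

`O=c1o[cH:6][cH:3][cH:4][c:8]1F.[CH:9]#[CH:2]>>O=C1O[C@H:6]2[CH:3]=[CH:4][C@:8]1(F)[CH:9]=[CH:2]2`

Taken from left to right as drawn, the one reaction is a Diels-Alder reaction of a 2-pyrone with an alkyne and so is the other.

A single group separates the two structures: the difluoromethyl member has a difluoromethyl group on C2 of its alkyne, and the hydrogen member has a hydrogen atom there. The left-hand side of each reaction holds two molecules. One is the same fluorinated pyrone in both, with the fluorine on C8, which is bonded to the ring carbonyl carbon; C6 is bonded to the ring oxygen, and C3 and C4 link C6 to C8. The other is the alkyne, with C2 and C9 joined by a triple bond and a hydrogen atom on C9. The right-hand side of each reaction holds one bicyclic molecule. It has two new bonds, C8-C9 and C6-C2, and no bond between two atoms is lost. C9-C2 is a double bond on the right-hand side. C4-C3 rises to a double bond, while C8-C4 and C3-C6 each drop to a single bond. The changed group stands directly on an atom whose bonds change, on both sides: on the left-hand side C2 is an alkyne carbon, and on the right-hand side C2 holds the new bond to C6 and the double bond to C9.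

What is compared throughout is the electronic reaction energy at B3LYP-D3(BJ)/def2-SVP; reaction energies are ranked with their signs, the more negative being the lower, and not ranked at 1.0 kcal/mol or less apart; for both members the reaction energy is taken between the separate, relaxed molecules of the two sides, right-hand side less left-hand side; the same structures, those optimised in the gas phase, are used in both media.

The reaction energies in the gas phase are -42.7 kcal/mol (the difluoromethyl member) and -38.7 kcal/mol (the hydrogen member); the two differ by 4.0 kcal/mol, with the difluoromethyl member the lower.

In a conductor-like polarizable continuum model of toluene the difluoromethyl member shows a reaction energy of -42.0 kcal/mol, the hydrogen member one of -37.6 kcal/mol, so that the difluoromethyl member lies 4.4 kcal/mol lower.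

Run the hydrogen member's reaction forwards and the difluoromethyl member's backwards, on paper: the energy of that exchange is the hydrogen member's reaction energy less the difluoromethyl member's.

Between the gas phase and the conductor-like model of toluene the shifts in reaction energy are +0.7 kcal/mol for the difluoromethyl member, +1.1 kcal/mol for the hydrogen member: the difference goes from +4.0 kcal/mol to +4.4 kcal/mol, a change of 0.4 kcal/mol.

For this class the count runs over 533 pairs, which draw on 315 reactions: a reaction energy shifts by 1.1 kcal/mol in the median, a difference by 0.3 kcal/mol (sizes only); eight in ten differences change by 0.5 kcal/mol at most; a lower member can be named in the gas phase in 414 pairs: in the conductor-like model of toluene the same member is lower in 395, the other in none, and the call is too close in 19; that count includes this pair.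

For one more pair from the class, the difference in the gas phase is kept as the estimate in the conductor-like model of toluene, with 0.5 kcal/mol either way covering eight cases out of ten; the ranking is kept in 395 of 414 ranked pairs; one reaction energy alone shifts by 1.1 kcal/mol in the median, at least double the 0.3 kcal/mol of a difference; whether the continuum model is right in itself, these counts do not say.

For this pair the rule is off by 0.4 kcal/mol, a miss within the 0.5 kcal/mol that covers eight pairs in ten; and the difluoromethyl member keeps the lower reaction energy from the gas phase to the conductor-like model of toluene.

How often such an estimate holds was counted on some computed cases of the class; for further cases it may hold less often.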